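Let us begin with what the drawing gives us. On the board stands `CC(C)C[C@H:6]1[CH2:4][C@@H:3]2[CH:11]=[CH:5][C@H:9]1[CH:2]=[CH:10]2`. An isobutyl group sits on C6, and its neighbour C4 is a plain methylene. C6 and C4 form a two-carbon bridge between the bridgehead carbons C9 and C3. The other two bridges each carry a double bond, one between C11 and C5 and one between C2 and C10. Written out in full, the step is `CC(C)C[C@H:6]1[CH2:4][C@@H:3]2[CH:11]=[CH:5][C@H:9]1[CH:2]=[CH:10]2>>CC(C)C[CH:6]=[CH2:4].[cH:3]1[cH:11][cH:5][cH:9][cH:2][cH:10]1`.

The step drawn here, read from left to right, is a retro-Diels-Alder loss of an alkene from a bicyclooctadiene to an arene.

We can read the bookkeeping straight off the drawing. C3-C4 breaks, C9-C6 breaks, and C6-C4 rises to a double bond. The ring of C3, C11, C5, C9, C2 and C10 leaves as `c1ccccc1`, and the bridge leaves with its isobutyl group as `C=CCC(C)C`.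

What would one expect from these structures alone? The forecaster reasoned that the new arene ring would give a strong driving force, and that this should lower the barrier. The forecaster expected only moderate stretching of the breaking bonds at the transition state, so it judged the transition state to be early. The forecaster reasoned that the alkyl group on C6 would stabilise partial positive character there. It expected C9-C6 to lengthen ahead of C3-C4. The forecaster concluded that the path would run in one stage through one transition state.

Now we walk along the path. Energies are given in electronic energy at B3LYP-D3(BJ)/def2-SVP in the gas phase, unless something else is named, and a barrier is counted from the minimum at the reactant end of the path. By bond order is meant the Wiberg bond order in the IAO basis. Our eyes stay on C3-C4 and C9-C6.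

5% into the stretch of the path in which the bonds change, the electronic energy at B3LYP-D3(BJ)/def2-SVP in the gas phase stands at 7.9 kcal/mol above the minimum at the reactant end of the path; C3-C4 is 1.68 Å long (bond order 0.90), C9-C6 is 1.77 Å long (0.85).

Where does the transition state lie? The transition state lies at 43% of the stretch of the path in which the bonds change.

How high is that point? The calculation gives a barrier of 27.1 kcal/mol in electronic energy above the minimum at the reactant end of the path at B3LYP-D3(BJ)/def2-SVP in the gas phase. Beside it stands a barrier of 34.0 kcal/mol in electronic energy above the minimum at the reactant end of the path at ωB97M-V/def2-TZVP//B3LYP-D3(BJ)/def2-SVP in the gas phase. The blind forecast of 26.0 kcal/mol for the barrier in electronic energy above the minimum at the reactant end of the path at B3LYP-D3(BJ)/def2-SVP in the gas phase lies 1.1 kcal/mol under the calculated value and counts as a hit. On the placing of the saddle point, the blind forecast that the transition state would be early does not hold: judged by how far the bond changes have come, the transition state is central.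

Do C9-C6 and C3-C4 change together, or one after the other? At the transition state, C9-C6 and C3-C4 are about equally far along. Over the stretch as a whole, C9-C6 reaches half of its change at 43% of the stretch of the path in which the bonds change, and C3-C4 reaches half of its change at 45% of that stretch. The blind forecast that C9-C6 would change before C3-C4 along the path stays open: the calculation does not settle it. The forecast that the path would run in one stage holds: along the path the bonds change in one stage.

We return to the saddle point and read C3-C4 and C9-C6 there.

43% into the stretch of the path in which the bonds change, the electronic energy at B3LYP-D3(BJ)/def2-SVP in the gas phase stands at 27.1 kcal/mol above the minimum at the reactant end of the path; C3-C4 is 2.06 Å long (bond order 0.51), C9-C6 is 2.13 Å long (0.46).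

At 43% of that stretch the path is not yet at its end: the energy there lies 38.2 kcal/mol above the minimum at the product end of the path. The path as a whole carries a -11.1 kcal/mol reaction energy in electronic energy between the minima at the two ends of the path at B3LYP-D3(BJ)/def2-SVP in the gas phase.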